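`c1cc([C:6]2(c3ccoc3)[N:2]=[N:3][CH2:8][S:9]2)co1`

Question: which bonds does this step break, and what stands on each side of the arrow, as read from the structures?

Two furan rings sit on C6, each attached through the ring carbon next but one to its oxygen, and two hydrogens sit on C8, in the step `c1cc([C:6]2(c3ccoc3)[N:2]=[N:3][CH2:8][S:9]2)co1>>c1cc([C-:6](c2ccoc2)[S+:9]=[CH2:8])co1.[N:2]#[N:3]`. As drawn, from left to right, this step is a loss of dinitrogen from a 2,5-dihydro-1,3,4-thiadiazole to a reactive thiocarbonyl ylide, which goes on to a thiirane in the Barton-Kellogg olefination.

The left side is one molecule, `c1cc([C:6]2(c3ccoc3)[N:2]=[N:3][CH2:8][S:9]2)co1`, built on a five-membered ring of two carbons, two nitrogens and one sulfur. The right side holds two molecules, the ylide `[CH2:8]=[S+:9][C-:6](c1ccoc1)c1ccoc1` and dinitrogen `[N:2]#[N:3]`. In the ring, N2 is bonded to C6 and N3 to C8, and these two bonds, N2-C6 and C8-N3, break. No new bond joins two atoms that are apart on the left side. The two nitrogen atoms leave the ring as one molecule, and N3-N2, a double bond in the ring, is a triple bond in dinitrogen. The three remaining ring atoms make an open chain with S9 in the middle. C8-S9, drawn single on the left, rises to a double bond, which makes C8 a methylene end. C6 has four bonds on the left and three on the right. The left molecule has no formal charges, and neither has dinitrogen; the ylide carries a formal negative charge on C6 and a formal positive charge on S9. The two groups on C6 are identical, so C6 is no stereocentre.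

Each reaction energy is the difference between the separate, relaxed molecules of the two sides: what the product side has, less what the reactant side has; everything here is at B3LYP-D3(BJ)/def2-SVP in the gas phase, the geometries and harmonic frequencies too; throughout this class one molecule becomes two; free energies are for ideal gases at 298.15 K, each species at 1 atm. For this step the calculation gives a reaction energy of 2.9 kcal/mol in electronic energy and of -11.7 kcal/mol in free energy: its correction is -14.6 kcal/mol. -11.7 kcal/mol is the entropy term by itself: splitting one molecule into two trades vibration for translation and rotation; the remaining -2.9 kcal/mol of the correction comes from zero-point energy and thermal enthalpy. Class aside, over 8,144 computed steps in which one molecule becomes two, none larger than 24 non-hydrogen atoms, -15.1 kcal/mol is the median correction, and from -17.1 kcal/mol to -13.3 kcal/mol lie four in five; for a step whose class is not counted, that gives: electronic reaction energy less 15.1 kcal/mol, margin 2.0 kcal/mol. The margin is too narrow for some kinds of splitting, though, which take off about 18 kcal/mol. In this one class 31 steps are counted: median correction -15.2 kcal/mol, four fifths of them between -16.4 kcal/mol and -14.6 kcal/mol; this step's own correction lies at the upper end of that range. The reaction energy in free energy of a further step of this class is estimated by its electronic reaction energy less 15.2 kcal/mol, the margin being 1.2 kcal/mol, that range's farthest reach from its median; both margins are on the correction between the two kinds of energy, neither on the level's own error. On this step the coarser rule gives -12.2 kcal/mol against -11.7 kcal/mol computed: 0.5 kcal/mol apart, inside the coarser rule's margin of 2.0 kcal/mol. The class's rule yields 2.9 kcal/mol less 15.2 kcal/mol, that is -12.3 kcal/mol, and leaves 0.6 kcal/mol to the computed -11.7 kcal/mol: inside the class's margin of 1.2 kcal/mol; of the two the rule by the count of molecules lands nearer. With the geometries unchanged, a better level, ωB97M-V/def2-TZVP, gives this step an electronic reaction energy of +0.8 kcal/mol.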